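Bonds to be made and broken: you read them off the atom labels in `C=[CH:1][NH:9][C:7](ON)=[O:2]>>[H]/[N:9]=[C:7](\ON)[O:2][CH:1]=C`. The steps of one class all share one pattern of changing bonds between the same elements; in this step a carbon-oxygen bond forms, a carbon-nitrogen bond breaks, a carbon-nitrogen single bond becomes a double bond and a carbon-oxygen double bond becomes a single bond; the members are steps that start from one molecule, taken from two public data sets and computed anew. Membership goes by the changing bonds and by which of them share an atom, not by what else the molecule bears; the largest member has 10 non-hydrogen atoms.

What do you have on the left? One open-chain molecule. Its centre is C7, a carbonyl carbon with three neighbours: O2 by a double bond, N9 by a single bond, and an oxygen that carries an amino group. N9 bears one hydrogen and, besides C7, the carbon C1. And C1? It is the inner carbon of a vinyl group, with one hydrogen and a double bond to a terminal methylene carbon. Is anything added or lost? No: one molecule goes in, one isomer comes out, and neither carries a formal charge. Which atom does C1 have to reach? The carbonyl oxygen. C1-O2 forms and C1-N9 breaks. In the same step C7-N9 rises to a double bond and C7-O2 drops to a single bond. At the saddle point the reacting atoms C1, N9, C7 and O2 form a ring of four atoms. What is new in the product? The vinyl group now stands on O2, which links C1 and C7, and N9 bears its hydrogen and a double bond to C7.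

The geometries come from B3LYP-D3(BJ)/def2-SVP; the barriers, electronic energies in the gas phase, count from the minimum at the reactant end of the path. +0.4 kcal/mol: by so much this step's barrier moves from B3LYP/def2-SVP, 76.8 kcal/mol, to B3LYP-D3(BJ)/def2-SVP, 77.2 kcal/mol. Its class, 122 steps computed alike, has a median of +0.3 kcal/mol for that change, with eight of ten from -0.5 kcal/mol to +1.0 kcal/mol: this step lies inside that span. In the median the class hardly moves, by +0.3 kcal/mol: what matters is the allowance; the barrier at B3LYP-D3(BJ)/def2-SVP of a next step computed alike is estimated by its barrier at B3LYP/def2-SVP with the class's median added, give or take 0.8 kcal/mol: of the steps counted, eight of ten or more bear that out. If nothing is added, this step's barrier at B3LYP/def2-SVP is 0.4 kcal/mol off the one at B3LYP-D3(BJ)/def2-SVP; adding the median gives 77.1 kcal/mol and leaves 0.1 kcal/mol: within the allowance. This step is itself among the 122 steps counted.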